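What could the forecaster see? Only the drawn structures, the list of bonds that change, the method and the medium. It saw no energy and no length. I start from the same place.

The reactant is `C/[C:9](C(=O)O)=[C:7](/[OH:1])[C:5](N)=O`. C9 and C7 share a double bond. C7 carries the hydroxyl oxygen O1 and the amide carbon C5. C9 carries a methyl group and the carboxylic acid group. The product is `[H]/[O+:1]=[C-:7]\[C:9](C)(C(=O)O)[C:5](N)=O`. There C5 is attached to C9, and C7 keeps only O1 and C9 as heavy neighbours. So C5-C9 forms and C7-C5 breaks. The hydrogen stays on O1. The three carbons C5, C7 and C9 make up a ring of three atoms at the transition state. It is a shift of the amide group from one carbon to its neighbour.

Now the forecaster's line of thought. The forecaster pictured C5 bridging the C7-C9 bond, partly bonded to both ends. It reasoned that the amide carbon would migrate poorly. The forecaster judged the product, with its bare carbon next to oxygen, to be very high in energy. It reasoned that the barrier should therefore lie above the product. The forecaster assumed that the reverse shift would cost almost nothing, so the forward barrier should lie only slightly above the reaction energy. From that, the forecaster inferred a late transition state. The new bond was expected to be already fairly short and the breaking bond to be stretched well past its normal value.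

I turn to the geometry. The calculation starts with C7-C5 at 1.52 Å at the reactant end of the path. At the saddle point it gives lengths of 1.88 Å for C5-C9 and 1.96 Å for C7-C5 at the transition state. The path ends with C5-C9 at 1.57 Å at the product end of the path. The saddle point has a single imaginary frequency of 540i cm-1.

How far have the bonds changed? A convention comes in here: bond orders are Wiberg bond orders in the IAO basis and charges are IAO charges, at B3LYP-D3(BJ)/def2-SVP. According to the calculation, on average the two forming and breaking bonds stand at 59% of their change in bond order at the transition state. As for the course of the path, along the path the bonds change in one stage.

Now I need energies, and their convention: energies are given in electronic energy at ωB97M-V/def2-TZVP//B3LYP-D3(BJ)/def2-SVP in the gas phase, unless something else is named, and a barrier is counted from the minimum at the reactant end of the path. The calculation gives a reaction energy of 54.6 kcal/mol in electronic energy between the minima at the two ends of the path at ωB97M-V/def2-TZVP//B3LYP-D3(BJ)/def2-SVP in the gas phase. For the climb it gives a barrier of 75.9 kcal/mol in electronic energy above the minimum at the reactant end of the path at ωB97M-V/def2-TZVP//B3LYP-D3(BJ)/def2-SVP in the gas phase. At this level the barrier lies further above the reaction energy than forecast, so the reverse shift costs more than the forecaster assumed.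

I go through the items one by one. On the forming bond: the blind forecast of 1.75 Å for C5-C9 at the transition state came out 0.13 Å too short, which counts as a hit. On the breaking bond: the forecast of 2.05 Å for C7-C5 came out 0.09 Å too long, which counts as a hit. On the place of the saddle point along the path: the blind forecast that the transition state would be late does not hold: this is a central transition state. On the height: the blind forecast of 58.0 kcal/mol for the barrier in electronic energy above the minimum at the reactant end of the path at ωB97M-V/def2-TZVP//B3LYP-D3(BJ)/def2-SVP in the gas phase came out 17.9 kcal/mol too low.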